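We start at the reactant end of the path, with two separate molecules and every bond as drawn: `C[C:9](C)=[CH:8][CH:3]=[O:4].C1C[CH:1]=[CH:5]1>>C[C:9]1(C)[CH:8]=[CH:3][O:4][C@H:1]2CC[C@@H:5]12`. The step drawn here, read from left to right, is a hetero-Diels-Alder reaction of a heterodiene with an alkene. In the open-chain partner, C9 carries two methyl groups and a double bond to C8, C8 is joined by a single bond to C3, and C3 has a double bond to O4. That makes a chain of four atoms, C9, C8, C3 and O4, with a double bond at each end and a hydrogen on each of the two inner carbons. The other partner is a ring of four carbons with one double bond, between C5 and C1. Each of those two atoms carries one hydrogen and one ring methylene, and the two methylene carbons stay as they are on both sides of the arrow.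

Now read the product side. Two bonds form: C9-C5 and O4-C1. C8-C3 rises to a double bond. C9-C8 drops to a single bond, C3-O4 drops to a single bond, and C5-C1 drops to a single bond. The drawn product has a new ring of six atoms, C9, C8, C3, O4, C1 and C5, and it shares the C5-C1 edge with the old ring of four. C9 keeps both its methyl groups and sits next to C5 in the new ring, while O4 has two carbon neighbours, C3 and C1. The transition state in this calculation is endo: the rest of the ring that holds C5 and C1 points towards C8 and C3.

Following the path takes two conventions. Here, energies are given in electronic energy at B3LYP-D3(BJ)/def2-SVP in the gas phase and a barrier is counted from the complex of the two partners, unless something else is named. In the same way, the bond orders are of Wiberg's kind, in the IAO basis and the charges are IAO charges.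

Where on the stretch does the top of the climb lie? The transition state is reached at 46% of the stretch of the path in which the bonds change. Watch the pairs C9 with C5 and O4 with C1 at that spot. 46% into the stretch of the path in which the bonds change, the electronic energy at B3LYP-D3(BJ)/def2-SVP in the gas phase stands at 23.0 kcal/mol above the complex of the two partners; C9-C5 is 2.09 Å long (bond order 0.43), O4-C1 is 2.16 Å long (0.29).

How far have the two forming bonds come there? The two forming bonds have made 37% of their change in bond order at the transition state, on average: by that measure (under 40% early, over 60% late) it is early; where it lies on the way, in per cent of the stretch, is another measure.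

How high is the barrier? The calculation gives a barrier that comes to 23.0 kcal/mol above the complex of the two partners, in electronic energy at B3LYP-D3(BJ)/def2-SVP in the gas phase. Beside it stands a barrier that comes to 26.7 kcal/mol above the complex of the two partners, in electronic energy at ωB97M-V/def2-TZVP//B3LYP-D3(BJ)/def2-SVP in the gas phase. The path runs in one stage.

Beyond the transition state, look again at C9-C5 and O4-C1. 77% into the stretch of the path in which the bonds change, the electronic energy at B3LYP-D3(BJ)/def2-SVP in the gas phase stands at 5.2 kcal/mol above the complex of the two partners; C9-C5 is 1.73 Å long (bond order 0.85), O4-C1 is 1.87 Å long (0.67). At 77% of that stretch the path is not yet at its end: the energy there lies 32.7 kcal/mol above the minimum at the product end of the path. The step as a whole comes to a reaction energy of -27.5 kcal/mol between the minima at the two ends of the path, in electronic energy at B3LYP-D3(BJ)/def2-SVP in the gas phase.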